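How high is the barrier when the aryl group on this palladium centre moves onto its alkene? Here is the step as drawn: `[Pd+:4]<-1<-2([c:3]3cc4nccc(NCCNc5ccc(C#N)cc5)c4cc3)(<-[CH2:5]=[CH2:1]1)<-[P:2](C)(C)c1ccccc1[P:6]2(C)C>>[Pd+:4]<-12<-3(<-[cH]4[c:3]3(ccc3c4nccc3NCCNc3ccc(C#N)cc3)[CH2:1][CH2:5]2)<-[P:6](C)(C)c2ccccc2[P:2]1(C)C`. What happens here is the shift of an aryl carbon from cationic palladium to a bound alkene. In the drawing C3-C1 forms while Pd4-C1 breaks, Pd4-C3 loosens, C5-C1 drops from a double to a single bond and Pd4-C5 becomes a σ bond. OrbMol v2 (a neural network potential) produced the structures and energies. Arrows in the drawing mark ligand atoms that lend electrons to the metal, and arrows from neighbouring carbons stand together for one side-on hold. In the starting complex Pd4 holds bis(dimethylphosphino)benzene. Beside that chelate sit the aryl carbon C3, part of the benzene ring of a quinoline, and the alkene C5-C1. The pyridine ring of the quinoline carries a diamine chain that ends in a cyanophenyl ring. The complex bears one positive charge, and no counterion was included. Only this one step of the cycle was computed. On Pd4, C3 lies opposite P6 at the start and C5 opposite P2 at the end; rearranged forms were left out.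

The forecaster was given the structures, the type of step, the method and a remark on the start, but no number. The forecaster read a cationic palladium centre gripped by a rigid, strongly donating chelate, with the alkene beside the aryl carbon and already well placed for migration. The forecaster judged that the positive charge made the alkene electrophilic, and that the aryl group could migrate through its ring electrons while its ipso carbon kept contact with the metal, which it took to make the step easier than an alkyl shift. The amino group on the quinoline seemed a slight help, the strong phosphine donors a slight push the other way, and the remote nitrile chain of little account unless it folded toward the cation. The forecaster then weighed the trade of a weak alkene hold and a carbon-metal bond for a new carbon-carbon bond and a metal-alkyl bond, with the arene's side-on hold filling the vacant site, and called the step clearly downhill. It placed the saddle point moderately early to central, with Pd4-C3 only a little stretched as the ipso contact persisted.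

Now the calculation, starting with the new bond. C3-C1 stands at 2.04 Å at the top, against 2.72 Å at the outset and 1.51 Å at the finish. The forecast of 2.00 Å for C3-C1 in the transition state came out 0.04 Å too short. Next comes the carbon that migrates. Pd4-C3 runs from 2.06 Å at the outset to 2.14 Å at the top. On Pd4-C3 in the transition structure the forecaster gave 2.12 Å, which is 0.02 Å too short. The alkene carbons follow. Pd4-C1 is 2.33 Å at the outset, 2.29 Å at the top and 2.77 Å at the finish. At the outset C5-C1 is 1.36 Å, at the top 1.43 Å, at the finish 1.52 Å. Pd4-C5 moves from 2.11 Å at the top to 2.08 Å at the finish. At the finish the chain C3-C1-C5 is in place, with C5 on Pd4. The ring that moved stays on Pd4 at the end, side-on through C3 and its neighbour. The chelate moves as well. At the outset Pd4-P6 is 2.34 Å, at the top 2.27 Å, at the finish 2.22 Å. At the outset Pd4-P2 is 2.26 Å, at the top 2.30 Å, at the finish 2.35 Å.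

OrbMol v2 approximates ωB97M-V/def2-TZVPD; a small network taught at this level on like steps corrected its electronic energies. At the start the alkene already lies near the plane of the other ligands, and the cost of turning it from an upright form is not counted. Gas-phase electronic energy is meant, measured from the first minimum. The step climbs over a barrier of 9.6 kcal/mol. The barrier is that of one starting conformer. On the barrier the forecaster gave 15.0 kcal/mol, which is 5.4 kcal/mol too high. The step ends 21.6 kcal/mol below its start. The finish faces an activation barrier of 31.2 kcal/mol for the way back. On the end minus the start the forecaster gave -14.0 kcal/mol, which is 7.6 kcal/mol too high.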